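`C1COC([C@H:2]2[CH:3]=[N:5][CH2:4]2)O1`

Bonds to make and break, by label: C2-C4, C2-C3, C3-N5 and N5-C4, all in `C1COC([C@H:2]2[CH:3]=[N:5][CH2:4]2)O1>>C1COC(/[CH:2]=[CH:3]\[N:5]=[CH2:4])O1`. As drawn, from left to right, this step is a four-electron ring opening of a 1-azetine.

Reactant, for my own later use: a four-membered ring of three carbons and one nitrogen, with a carbon-nitrogen double bond in it. Going round the ring: C2, C3, N5, C4, and back to C2. C3 bears one hydrogen and is doubly bonded to N5. N5 bears no hydrogen and is singly bonded to C4. C4 is a methylene carbon that links N5 to C2. C2 is the stereocentre as drawn, and it carries one hydrogen and the one substituent on the ring. That substituent is a five-membered cyclic acetal: its acetal carbon is bonded to C2, bears one hydrogen and holds two oxygens, and two methylene carbons link those oxygens. None of the bonds of the acetal ring changes. Neither side of the reaction has a formal charge.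

Now the changes. C2-C4 breaks, and that opens the four-membered ring. It is the one bond that breaks, and no bond forms between atoms that start out unbonded. C2-C3 rises to a double bond. N5-C4 rises to a double bond. C3-N5 drops to a single bond.

The product is an open chain: C2 and C3 now share a double bond, N5 and C4 share a double bond, and a single bond joins C3 to N5. C4 is now a terminal methylene on nitrogen. C2 is no longer a stereocentre, and the acetal carbon and N5 are drawn cis across C2-C3.

Both barriers count from the reactant at its lowest located minimum, at B3LYP-D3(BJ)/def2-SVP, with geometries and harmonic frequencies of that level, as an ideal gas at 298.15 K and 1 atm; in this class one molecule passes through the saddle point. From electronic to Gibbs free energy a barrier adds three changes: zero-point energy, thermal enthalpy, and entropy times minus the temperature. This reaction's barrier: 35.5 kcal/mol in electronic energy, 34.1 kcal/mol in free energy; the correction is -1.4 kcal/mol. 329 reactions counted for the class: a median correction of -1.6 kcal/mol, four in five between -2.4 kcal/mol and -1.1 kcal/mol; here it lies inside that range. Taking 1.6 kcal/mol off the electronic barrier of each of these reactions gave the one in free energy to within 0.8 kcal/mol in at least four cases in five: the margin to keep. Here: 33.9 kcal/mol with the median correction, 34.1 kcal/mol by the calculation: 0.2 kcal/mol apart, inside the margin.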